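The bonds to be made and broken are read off the reaction as drawn: `CCC(=O)c1ccc(/[N:1]=[CH:3]/[C:4](C)=[N+:8]=[N-:2])cc1>>CCC(=O)c1ccc(-[n:1]2[cH:3][c:4](C)[n:8][n:2]2)cc1`. As drawn, from left to right, this step is a ring closure of an alpha-diazoimine to a 1,2,3-triazole. One bond is new on the product side, N1-N2, and it closes the ring. The drawing marks no bond as broken: no pair of atoms joined on the left stands apart on the right. The reactant is an open chain attached to a benzene ring. N1 is the imine nitrogen, double-bonded to C3, and a single bond, C3-C4, joins C3 to the carbon of the diazo group. That group ends in N2, the terminal nitrogen, with a formal negative charge, while the inner nitrogen N8 has a formal positive charge. The product is a neutral isomer of the reactant, and its five-membered ring holds three nitrogens and two carbons, running N1, C3, C4, N8, N2 and back to N1. Written with localised bonds, this ring shows three changes of bond order from the chain: N1-C3 and C4-N8 drop to single bonds, and C3-C4 rises to a double bond. The formal charges on N8 and N2 are gone on the product side. At the reacting atoms, N1 bears the benzene ring, which has a propanoyl group at the para position. C3 bears one hydrogen, and C4 bears the methyl group. N2 and N8 bear no substituent.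
The level is B3LYP-D3(BJ)/def2-SVP in the gas phase, for geometries and harmonic frequencies too; in this class one molecule becomes another; the two reaction energies told here are taken between the minima at the two ends of the path, as the product side's energy less the reactant side's. This step's reaction energy is -20.1 kcal/mol in electronic energy and -18.1 kcal/mol with zero-point energy: a correction of +2.0 kcal/mol. Every vibration keeps some energy even at absolute zero, its zero-point energy; no molecule is gained or lost here, so the correction reflects stiffer or softer vibrations, not more or fewer of them. For the 550 computed steps of whatever class in which one molecule becomes another, the largest with 23 non-hydrogen atoms, +0.3 kcal/mol is the median correction, and from -1.0 kcal/mol to +2.1 kcal/mol lie four in five; for a step whose class is not counted, that gives: the electronic reaction energy as it stands, margin 1.8 kcal/mol. Within the class, over 38 counted steps, the correction has its median at +2.0 kcal/mol; +2.0 kcal/mol to +2.2 kcal/mol holds four of five; this step's own correction lies at the lower end of that range. On a further step of the class the estimate of the reaction energy with zero-point energy is its electronic reaction energy plus 2.0 kcal/mol, give or take 0.2 kcal/mol, that range's farthest reach from its median; it is the correction's spread that the margin measures: how accurate the reaction energy is at this level is another matter. Here the rule by the count of molecules leaves -20.1 kcal/mol as it stands, and the calculation gives -18.1 kcal/mol: a gap of 2.0 kcal/mol, outside that rule's margin of 1.8 kcal/mol. The class's rule on this step: -20.1 kcal/mol plus 2.0 kcal/mol gives -18.1 kcal/mol, which is the computed value to the tenth; the nearer estimate is the class's.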